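A bromine atom on one ring and four methyl groups on the other mark the two molecules of this step: `Br[c:2]1[cH:9][cH:8]o[cH:3]1.CC1(C)CC(C)(C)[C:6]1=[S:1]>>CC1(C)CC(C)(C)[C:6]12[C@H:8]1O[C@H:3]([C:2](Br)=[CH:9]1)[S:1]2`. As drawn, from left to right, this step is a hetero-Diels-Alder reaction of a diene with a thiocarbonyl compound. The diene is `Br[c:2]1[cH:9][cH:8]o[cH:3]1`, a furan: a five-membered ring of four carbons and one oxygen. The ring oxygen links C3 and C8, the two reacting carbons of the diene, and each of these carries one hydrogen. Next to C3 stands C2, which bears the bromine; next to C8 stands C9, which bears a hydrogen. The thiocarbonyl compound is `CC1(C)CC(C)(C)[C:6]1=[S:1]`, a four-membered carbocycle with an exocyclic double bond to sulfur. That double bond joins C6 to S1, and S1 bears no further group. Both ring neighbours of C6 carry two methyl groups, and the ring atom opposite C6 is a methylene carbon. The product is `CC1(C)CC(C)(C)[C:6]12[C@H:8]1O[C@H:3]([C:2](Br)=[CH:9]1)[S:1]2`. Two bonds form, C8-C6 and C3-S1. C6-S1 drops to a single bond, C8-C9 drops to a single bond, C2-C3 drops to a single bond, and C9-C2 rises to a double bond. On the product side, C6 is bonded to S1, to C8 and to the two methyl-bearing ring carbons, a spiro centre shared by the carbocycle and a new bicycle. C3 and C8 are the bridgeheads of that bicycle, joined through the oxygen, through C2 and C9, and through S1 and C6. The comparison is of electronic energies in the gas phase; a reaction energy is the difference between the separate, relaxed molecules of the two sides; the geometries come from B3LYP-D3(BJ)/def2-SVP and stay the same at both levels. This step's reaction energy is -5.8 kcal/mol at B3LYP-D3(BJ)/def2-SVP and -1.4 kcal/mol at B3LYP-D3(BJ)/def2-TZVP; that is a shift of +4.4 kcal/mol. Within the class, over 160 counted steps, the shift has its median at +5.4 kcal/mol; +4.4 kcal/mol to +6.3 kcal/mol holds eight of ten; this step is among those counted and lies at the lower end of that span. Given a further step of the class, the reaction energy at B3LYP-D3(BJ)/def2-TZVP is estimated as the one at B3LYP-D3(BJ)/def2-SVP plus 5.4 kcal/mol; 1.0 kcal/mol is the margin (how far that span reaches from its median); it is the shift's spread that the margin measures: how near either level comes to the true value is another matter. For this step the rule yields -5.8 kcal/mol plus 5.4 kcal/mol, that is -0.4 kcal/mol, against -1.4 kcal/mol at B3LYP-D3(BJ)/def2-TZVP; the difference, 1.0 kcal/mol, is inside the margin; taken over unchanged, the value at B3LYP-D3(BJ)/def2-SVP would lie 4.4 kcal/mol from the one at B3LYP-D3(BJ)/def2-TZVP. With the geometries unchanged, a better level, ωB97M-V/def2-TZVP, gives this step a reaction energy of -9.5 kcal/mol.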